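The bonds to be made and broken in `C[CH:7](C)[S:6][S@@:4](c1ccccc1F)=[O:8]>>C[C:7](C)=[S:6].Fc1ccccc1[S:4][OH:8]` are H7-O8, which forms, and H7-C7 and S6-S4, which break. The step drawn here, read from left to right, is a syn elimination of a thiosulfinate over five centres, giving a thiocarbonyl compound and a sulfenic acid. The reactant `C[CH:7](C)[S:6][S@:4](=[O:8])c1ccccc1F` is a thiosulfinate built on the S6-S4 bond. S4 is a stereocentre as drawn and carries three groups: O8 by a double bond, S6 by a single bond, and a phenyl ring with fluorine on the carbon next to the one attached to S4. S6 has two neighbours, S4 and C7. C7 is a secondary carbon: it bears two methyl groups, S6 and the single hydrogen H7. At the saddle point the reacting atoms H7, C7, S6, S4 and O8 form a ring of five atoms. C7-S6 rises to a double bond, and S4-O8 drops to a single bond. The new molecules are the thiocarbonyl compound `C[C:7](C)=[S:6]`, in which C7 bears S6 and the two methyl groups, and the sulfenic acid `[OH:8][S:4]c1ccccc1F`, in which S4 bears the fluorinated ring and O8 carries the former H7. Barriers from the reactant at its lowest located minimum, in electronic energy, in the gas phase, on geometries optimised at B3LYP-D3(BJ)/def2-SVP. From M06-2X/def2-TZVP to ωB97M-V/def2-TZVP this step's barrier goes from 27.3 kcal/mol to 29.4 kcal/mol: by +2.1 kcal/mol. In its class 96 steps are computed alike, median move +2.1 kcal/mol; eight of ten of those steps lie between +1.8 kcal/mol and +2.2 kcal/mol: this step lies inside that span. What carries over to a next step computed alike is the barrier at M06-2X/def2-TZVP plus the class's median, with an allowance of 0.3 kcal/mol, as an estimate of the barrier at ωB97M-V/def2-TZVP: the sum lay that near in eight of ten or more of the steps counted. Taken as it is, this step's barrier at M06-2X/def2-TZVP misses the one at ωB97M-V/def2-TZVP by 2.1 kcal/mol; after the median is added the sum, 29.4 kcal/mol, stands 0.0 kcal/mol away, within the allowance. The 96 steps counted do not include this step.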